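Bonds to make and break in `C[N:3]([C:1](c1cccnc1)=[O:5])[SiH:8](C)C>>C/[N:3]=[C:1](\c1cccnc1)[O:5][SiH:8](C)C`: Si8-O5 forms, Si8-N3 breaks.

The step drawn here, read from left to right, is a 1,3-shift of a silyl group from nitrogen to oxygen.

Now the structures, atom by atom, for when I come back to this. The left side is an amide with silicon on its nitrogen. N3 carries three groups: a methyl group, the carbonyl carbon C1 and the silyl silicon Si8. C1 is double-bonded to O5 and also carries a pyridine ring. The ring nitrogen does not stand next to the ring carbon bonded to C1: one ring carbon lies between them. Si8 carries two methyl groups and one hydrogen. The right side is a silyl imidate, built from the same atoms with different connections. Si8 now sits on O5, and N3 keeps its methyl group and its bond to C1.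

Keep the chain in view: Si8, N3, C1, O5. N3 and O5 are both bonded to C1 on each side of the arrow, so the silyl group moves between two atoms that share one neighbour. Apart from the one bond that forms and the one that breaks, the drawing changes two bond orders. N3-C1 rises to a double bond. C1-O5 drops to a single bond. Neither of these two is made or lost outright, since C1 has the same three neighbours on both sides: N3, O5 and the ring carbon.

Neighbour counts are a quick check. N3 goes from three neighbours to two, O5 goes from one neighbour to two, and Si8 has four on both sides. Neither side carries a formal charge. The groups that stay put are the methyl group on N3, the ring on C1, and the two methyl groups and the hydrogen on Si8. Every bond inside the pyridine ring is drawn alike on both sides. So the whole drawn change sits in the chain of four atoms, with a methyl group on N3, a ring on C1 and a small silyl group moving across.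

At B3LYP-D3(BJ)/def2-SVP in the gas phase: electronic energies, counted from the minimum at the reactant end of the path; a bond's progress is the share made of its change in Wiberg bond order between the path's two ends.

14.5 kcal/mol is the barrier, +3.3 kcal/mol the reaction energy.

At the saddle point Si8-O5 measures 1.99 Å (bond order 0.41) and Si8-N3 measures 2.01 Å (bond order 0.47).

There the two forming and breaking bonds have come 47% of their way on the mean; in its class, 162 steps computed alike, the median is 52% and eight of ten lie between 48% and 54%: this step lies at the lower edge of that span, within a point of its end.

These steps split at their median reaction energy, +4.6 kcal/mol: the less uphill half has its saddle points at a median of 50%, the other half at 53%: 3 points apart, the less uphill half the less far along, but step by step the tie is weak (a correlation of +0.47 between reaction energy and progress; under +0.50): in this class the two halves do not part clearly; this step is of the less uphill half.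

Beside two other classes computed alike, from the most downhill on, each with its median reaction energy and the median of how far the bonds have come at its saddle points: a 1,3-dipolar cycloaddition of a nitrile oxide to a thiocarbonyl group, 72 steps: -35.0 kcal/mol, 23%; a cycloreversion of a primary ozonide to a carbonyl oxide and a carbonyl compound, 32 steps: -10.1 kcal/mol, 54%; this step's class, 162 steps: +4.6 kcal/mol, 52%.

Within 4 points of the median of this step's class: there lie eight of ten or more of its steps, and so much a next step of the class has to allow for. At the more reliable ωB97M-V/def2-TZVP the median reaction energy for the 1,3-dipolar cycloaddition of a nitrile oxide to a thiocarbonyl group would be about -45 kcal/mol in place of -35.0 kcal/mol.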